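Both paths start from the same two molecules, `C[N-:5][N+:4]#[C:8]c1ccc(F)cc1` and `CCO[C:3]#[CH:2]`, and both end in a five-membered ring with two neighbouring nitrogen atoms. In the nitrogen-bearing molecule a methyl group stands on N5, which carries the formal negative charge. N5 is bonded to N4, which carries the formal positive charge, and N4 is triply bonded to C8, which bears a fluorophenyl ring. In the other molecule C3 and C2 share a triple bond; C3 bears the ethoxy group through its oxygen, and C2 bears one hydrogen. On either path two bonds form, N5 and C8 each finding a new carbon or a new neighbour among C2 and C3. N4 stays between N5 and C8 throughout, and each group stays on the atom that bears it.

What, then, separates the paths? Only the way the two molecules are joined. The substituted carbon at nitrogen path is drawn as `C[N-:5][N+:4]#[C:8]c1ccc(F)cc1.CCO[C:3]#[CH:2]>>CCO[c:3]1[n:5](C)[n:4][c:8](-c2ccc(F)cc2)[cH:2]1`: C8-C2 forms and N5-C3 forms, and the ethoxy-bearing carbon ends up bonded to the methyl-bearing nitrogen in `CCOc1cc(-c2ccc(F)cc2)nn1C`. The substituted carbon at carbon path is drawn as `C[N-:5][N+:4]#[C:8]c1ccc(F)cc1.CCO[C:3]#[CH:2]>>CCO[c:3]1[c:8](-c2ccc(F)cc2)[n:4][n:5](C)[cH:2]1`: C8-C3 forms and N5-C2 forms, and the ethoxy-bearing carbon ends up bonded to the fluorophenyl-bearing carbon in `CCOc1cn(C)nc1-c1ccc(F)cc1`. The same four atoms meet, with the partners exchanged. Three matters are open. How far have the new bonds come at each transition state? How high is each barrier? What sets the two transition states apart?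

Progress comes first, and it is read from bond orders: the bond orders are of Wiberg's kind, in the IAO basis, at B3LYP-D3(BJ)/def2-SVP. Take the substituted carbon at nitrogen path. C8-C2 has covered 17% of the way to its product bond order at the transition state of the substituted carbon at nitrogen path. Beside this, N5-C3 has covered 12% of the way to its product bond order. Over the pair, the two forming bonds have made 14% of their change in bond order on average. The balance between them comes out as a synchronicity of 0.83 at the transition state of the substituted carbon at nitrogen path.

The rival pairing can now be read the same way. C8-C3 has covered 16% of the way to its product bond order at the transition state of the substituted carbon at carbon path. For its partner bond, N5-C2 has covered 14% of the way to its product bond order. Over this pair, the two forming bonds have made 15% of their change in bond order on average. Which of these two bonds has come further? C8-C3 and N5-C2 are about equally far along at the transition state of the substituted carbon at carbon path. The balance here comes out as a synchronicity of 0.93 at the transition state of the substituted carbon at carbon path.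

With both transition states described, the next matter is their height. For the energies that now enter, unless something else is named, barriers are counted from the separated molecules and given in electronic energy, in the gas phase, at ωB97M-V/def2-TZVP//B3LYP-D3(BJ)/def2-SVP. Setting the two paths side by side, going from the substituted carbon at nitrogen path to the substituted carbon at carbon path lowers the barrier in electronic energy above the separated molecules at ωB97M-V/def2-TZVP//B3LYP-D3(BJ)/def2-SVP in the gas phase by 1.8 kcal/mol, from 8.7 kcal/mol to 6.9 kcal/mol. At the fork, the substituted carbon at carbon path is favoured over the substituted carbon at nitrogen path, of the paths computed.

What distinguishes the two transition states? One question is how much bond change each has made. The mean share of their change in bond order that the two forming bonds have made at the transition state of the substituted carbon at nitrogen path, 14%, and that at the transition state of the substituted carbon at carbon path, 15%, are about the same. Another is how evenly each shares that change between its two new bonds. The synchronicity at the transition state of the substituted carbon at nitrogen path, 0.83, is smaller than that at the transition state of the substituted carbon at carbon path, 0.93. And where do the transition states lie on their paths? The transition state is early in both paths.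

The drawn products differ as well: the ethoxy-bearing carbon stands beside the methyl-bearing nitrogen in one ring and beside the fluorophenyl-bearing carbon in the other. What do the two rings come to in energy? The reaction energy in electronic energy between the separate, relaxed molecules of the two sides at ωB97M-V/def2-TZVP//B3LYP-D3(BJ)/def2-SVP in the gas phase on the substituted carbon at nitrogen path, -122.9 kcal/mol, is lower than that on the substituted carbon at carbon path, -117.9 kcal/mol.

One last question concerns the method that supplied the structures. What do the two barriers look like there? The barrier in electronic energy above the separated molecules at B3LYP-D3(BJ)/def2-SVP in the gas phase on the substituted carbon at nitrogen path, 3.8 kcal/mol, and that on the substituted carbon at carbon path, 3.2 kcal/mol, are about the same.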